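`Cl/[CH:4]=[CH:8]/[CH:6]=[CH2:9].O=C1C=C(F)C(=O)[CH:10]=[CH:1]1`
`Cl/[CH:4]=[CH:8]/[CH:6]=[CH2:9].O=C1C=CC(=O)[CH:11]=[C:5]1F`

The same two molecules, the chlorodiene `Cl/[CH:4]=[CH:8]/[CH:6]=[CH2:9]` and the fluorinated quinone `O=C1C=CC(=O)C(F)=C1`, can join in eight ways. In each way two carbon-carbon bonds form between the ends of the diene, C9 and C4, and one ring double bond of the quinone, and the reacting atoms form a ring of six atoms at the transition state. C4 bears the chlorine and C9 is the methylene end. The quinone offers two double bonds. One is C10-C1, with hydrogen on both carbons; in the labelled form `O=C1C=C(F)C(=O)[CH:10]=[CH:1]1` C10 sits beside the carbonyl group that neighbours the fluorinated carbon. The other is C11-C5, written `O=C1C=CC(=O)[CH:11]=[C:5]1F`, where C5 carries the fluorine. On each double bond the diene can lie in two orientations, and each orientation comes as an endo and an exo approach. Path 3 (endo) and path 4 (exo) form C9-C10 and C4-C1, as in `Cl/[CH:4]=[CH:8]/[CH:6]=[CH2:9].O=C1C=C(F)C(=O)[CH:10]=[CH:1]1>>O=C1C=C(F)C(=O)[C@H:10]2[CH2:9][CH:6]=[CH:8][C@H:4](Cl)[C@@H:1]12`. Path 1 (endo) and path 2 (exo) form C9-C1 and C4-C10. Path 7 (endo) and path 8 (exo) form C9-C11 and C4-C5, which places chlorine and fluorine on neighbouring carbons. Path 5 (endo) and path 6 (exo) form C9-C5 and C4-C11. In every product C6-C8 rises to a double bond, while C4-C8, C6-C9 and the reacting quinone bond, C10-C1 or C11-C5, drop to single bonds. Three questions are open: how far has each new bond come at the saddle point, how evenly do the two develop, and how high is each barrier?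

For the bonds, the bond orders are of Wiberg's kind, in the IAO basis, at B3LYP-D3(BJ)/def2-SVP. By that measure, the transition state is early in all eight paths. On path 4, C9-C10 has covered 39% of the way to its product bond order at the transition state of path 4, and C4-C1 has covered 32% of the way to its product bond order. On path 2, C9-C1 has covered 42% of the way to its product bond order at the transition state of path 2, and C4-C10 has covered 29% of the way to its product bond order. The fluorinated double bond is taken up on path 7, where C9-C11 has covered 48% of the way to its product bond order at the transition state of path 7 and C4-C5 has covered 22% of the way to its product bond order; accordingly, at the transition state of path 7, C4-C5 is less advanced than C9-C11. On path 1, C9-C1 is further along than C4-C10 at the transition state of path 1. How evenly the two bonds develop across all eight is given by one index: in rising order of the synchronicity at the transition state: path 7, 0.62; path 1, 0.76, and path 8, 0.76, about the same; path 2, 0.82; path 3, 0.88, and path 4, 0.90, and path 6, 0.91, and path 5, 0.93, about the same.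

For the energies, barriers are counted from the separated molecules; unless something else is named they are given in electronic energy, in the gas phase, at ωB97M-V/def2-TZVP//B3LYP-D3(BJ)/def2-SVP. Path 4 has a barrier of 17.4 kcal/mol in electronic energy above the separated molecules at ωB97M-V/def2-TZVP//B3LYP-D3(BJ)/def2-SVP in the gas phase on path 4. Its partner in exo shape on the same double bond, path 2, shows a barrier of 17.1 kcal/mol in electronic energy above the separated molecules at ωB97M-V/def2-TZVP//B3LYP-D3(BJ)/def2-SVP in the gas phase on path 2. Path 7 comes to a barrier of 16.0 kcal/mol in electronic energy above the separated molecules at ωB97M-V/def2-TZVP//B3LYP-D3(BJ)/def2-SVP in the gas phase on path 7. For path 3 the computed value is a barrier of 14.1 kcal/mol in electronic energy above the separated molecules at ωB97M-V/def2-TZVP//B3LYP-D3(BJ)/def2-SVP in the gas phase on path 3. Path 5 has a barrier of 16.5 kcal/mol in electronic energy above the separated molecules at ωB97M-V/def2-TZVP//B3LYP-D3(BJ)/def2-SVP in the gas phase on path 5. At the top of the series, the highest barriers in electronic energy above the separated molecules at ωB97M-V/def2-TZVP//B3LYP-D3(BJ)/def2-SVP in the gas phase in the series are about the same: 18.9 kcal/mol on path 6 and 18.6 kcal/mol on path 8. Path 1 shows a barrier of 13.5 kcal/mol in electronic energy above the separated molecules at ωB97M-V/def2-TZVP//B3LYP-D3(BJ)/def2-SVP in the gas phase on path 1. The eight values span a range of 5.4 kcal/mol between the lowest and the highest value of the barrier in electronic energy above the separated molecules at ωB97M-V/def2-TZVP//B3LYP-D3(BJ)/def2-SVP in the gas phase in the series.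

What does the change from exo to endo mean with the same pair of new bonds? For C9-C1 and C4-C10, from path 2 to path 1 the barrier in electronic energy above the separated molecules at ωB97M-V/def2-TZVP//B3LYP-D3(BJ)/def2-SVP in the gas phase goes down by 3.6 kcal/mol, from 17.1 kcal/mol to 13.5 kcal/mol. What does the choice of double bond mean among endo approaches? In that comparison, from path 7 to path 1 the barrier in electronic energy above the separated molecules at ωB97M-V/def2-TZVP//B3LYP-D3(BJ)/def2-SVP in the gas phase goes down by 2.5 kcal/mol, from 16.0 kcal/mol to 13.5 kcal/mol. The two endo approaches to C10-C1 remain: the barrier in electronic energy above the separated molecules at ωB97M-V/def2-TZVP//B3LYP-D3(BJ)/def2-SVP in the gas phase of path 3 and that of path 1 lie 0.6 kcal/mol apart, which counts as about the same. As for a verdict, path 1 and path 3 lie too close to name a winner.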